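Exam question: in `C/[N:4]=[CH:6]/[CH-:1][N+:5]#[C:8]c1cccc([N+](=O)[O-])c1>>C[n:4]1[cH:6][cH:1][n:5][c:8]1-c1cccc([N+](=O)[O-])c1`, what becomes of the bonds C8-N4, C8-N5, C6-N4 and C1-C6, and what stands on each side of the arrow?

As drawn, from left to right, this step is a ring closure of a C-imidoyl nitrile ylide to an imidazole.

C8-N4 is the new bond, and it closes the ring. No bond breaks outright, and no atom leaves its partner. C8-N5, drawn triple in the reactant, is drawn double in the product. C6-N4 drops to a single bond. C1-C6 rises to a double bond.

The reactant is an open chain. At one end, a methyl group stands on N4, and N4 carries a double bond to C6. C6 bears one hydrogen and is joined to C1. C1 bears one hydrogen, carries the formal negative charge and is joined to N5, which carries the formal positive charge. N5 is tied to C8 by the triple bond. The other partner of C8 is a benzene ring, which has a nitro group in the meta position to the carbon attached to C8.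

The product is an imidazole, with a five-membered ring that bears no formal charge. Its ring atoms, in order, are N4, C6, C1, N5 and C8. N4 now has three partners: the methyl carbon, C6 and C8. C8 also has three: N4, N5 and the benzene ring. N5 has its two ring neighbours and carries no substituent.

The geometries come from B3LYP-D3(BJ)/def2-SVP and stay the same at both levels; all energies are electronic energies in the gas phase; reaction energies are differences between the reactant and the product, each at its lowest located minimum.

This step's reaction energy is -57.5 kcal/mol at B3LYP/def2-SVP and -60.0 kcal/mol at B3LYP-D3(BJ)/def2-SVP: a shift of -2.5 kcal/mol.

In this class, with 77 steps counted, the same change of level shifts the reaction energy by -2.1 kcal/mol in the median, by -3.1 kcal/mol to -0.8 kcal/mol in eight of ten; among those counted, this step lies inside that span.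

With a further step of this class in hand, take 2.1 kcal/mol off its reaction energy at B3LYP/def2-SVP to estimate the one at B3LYP-D3(BJ)/def2-SVP, allowing 1.3 kcal/mol (how far that span reaches from its median); such a margin covers the move from one level to the other and says nothing of the error left at the second; 1.3 kcal/mol of margin on a median of 2.1 kcal/mol is more than half: what carries to a further step is the direction of the shift more than its size.

Applied to this step, the rule turns -57.5 kcal/mol into -59.6 kcal/mol (less 2.1 kcal/mol), where B3LYP-D3(BJ)/def2-SVP gives -60.0 kcal/mol, a gap of 0.4 kcal/mol, inside the margin; taken over unchanged, the value at B3LYP/def2-SVP would lie 2.5 kcal/mol from the one at B3LYP-D3(BJ)/def2-SVP. For steps of this kind the more reliable ωB97M-V/def2-TZVP puts the reaction energy about 7 kcal/mol lower than B3LYP-D3(BJ)/def2-SVP does, which would make it about -67 kcal/mol for this step.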